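Notes to self, start at the reactant end, where the two molecules still stand as drawn. One partner is the diazo ester `CC(C)(C)OC(=O)[CH:8]=[N+:7]=[N-:9]`. C8 carries the tert-butyl ester group and one hydrogen, and it is double-bonded to N7. N7 has the formal positive charge, and the terminal N9 has the formal negative charge. The other partner is ethyne, `[CH:5]#[CH:3]`, two carbons, C5 and C3, joined by a triple bond, each with one hydrogen.

The product is `CC(C)(C)OC(=O)[C@@H:8]1[N:7]=[N:9][CH:3]=[CH:5]1`. It is a ring of five atoms as drawn: C8, N7, N9, C3, C5. Reading the two drawings against each other gives the list of changes. C8-C5 forms. N9-C3 forms. C8-N7 drops to a single bond. The triple bond C5-C3 ends as a double bond in the ring. The formal charges on the two nitrogens are gone in the product, and C8 becomes a carbon with four different neighbours. The whole thing in one line: `CC(C)(C)OC(=O)[CH:8]=[N+:7]=[N-:9].[CH:5]#[CH:3]>>CC(C)(C)OC(=O)[C@@H:8]1[N:7]=[N:9][CH:3]=[CH:5]1`.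

The reacting atoms form a ring of five atoms at the transition state, and the ester carbonyl group is s-trans to the reacting C8-N7 double bond.

Questions to carry along the path. Does the path run through one stage or several? Where on it does the transition state lie? How long are the two new bonds at a point on the climb, and how long near the product end? How high is the barrier?

Conventions, so I never have to look them up again: bond orders are Wiberg bond orders in the IAO basis. And for every energy below, the level is B3LYP-D3(BJ)/def2-SVP in the gas phase and the energies are given in electronic energy, unless something else is named; a barrier is counted from the complex of the two partners.

On the number of stages, the path has a single stage.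

Now walk it. The thing to look at on the way up is the pair of gaps between the ends of the diazo unit and the two ethyne carbons. On the reactant side of the stretch the calculation finds this: 26% into the stretch of the path in which the bonds change, the electronic energy at B3LYP-D3(BJ)/def2-SVP in the gas phase stands at 18.3 kcal/mol above the complex of the two partners; C8-C5 is 2.27 Å long (bond order 0.24), N9-C3 is 2.33 Å long (0.22).

Next, the position of the saddle point. According to the computed path, the transition state lies at 33% of the stretch of the path in which the bonds change. As a verdict on its character, judged by how far the bond changes have come, the transition state is early.

The height of the saddle point comes out as a 19.1 kcal/mol barrier in electronic energy above the complex of the two partners at B3LYP-D3(BJ)/def2-SVP in the gas phase. A single-point energy on the same geometry yields a 21.8 kcal/mol barrier in electronic energy above the complex of the two partners at ωB97M-V/def2-TZVP//B3LYP-D3(BJ)/def2-SVP in the gas phase.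

How do the two new bonds move through the middle of the stretch? For the carbon-carbon contact, C8-C5 reaches half of its change at 45% of the stretch of the path in which the bonds change. For the nitrogen-carbon contact, N9-C3 reaches half of its change at 52% of that stretch.

What remains is the product end. Look again at the same two distances and their bond orders, and at the energy relative to the starting complex: 96% into the stretch of the path in which the bonds change, the electronic energy at B3LYP-D3(BJ)/def2-SVP in the gas phase stands at 34.9 kcal/mol below the complex of the two partners; C8-C5 is 1.53 Å long (bond order 0.98), N9-C3 is 1.59 Å long (0.98).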